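What the forecaster could see: the drawn structures, the bonds that change, the level, the medium and what was asked. What it could not see: any number from the calculation. The step as drawn is `CC[O-:1].C#C[CH2:3][N+:2](C)(C)C>>C#C[CH2:3][O:1]CC.C[N:2](C)C`. The step drawn here, read from left to right, is a bimolecular nucleophilic substitution at an onium salt by an anion. Partner A is `CC[O-:1]`, which bears O1, and partner B is `C#C[CH2:3][N+:2](C)(C)C`, which bears N2 and C3.

Reading the drawing first. O1 carries the negative charge and is bonded to the ethyl group. N2 carries the positive charge and is bonded to three methyl groups and to C3. C3 is a methylene carbon, and its other carbon neighbour is one end of the triple bond. O1-C3 forms and C3-N2 breaks. On the right of the arrow both molecules are neutral: O1 is bonded to the ethyl group and to C3, and N2 keeps its three methyl groups.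

From these structures the forecaster expected a facile substitution. It reasoned that the neighbouring triple bond should overlap with the partial bonds at the transition state and lower its energy. It judged the oxygen anion to be a strong, compact nucleophile, and it judged the charged nitrogen group to be a good leaving group. The forecaster expected a barrier above the complex of the two ions that would be easy to cross. It also expected the cancelling of the two charges and the gain of a carbon-oxygen bond to release energy, and it concluded that the transition state should come early. The forecaster pictured the carbon-nitrogen bond stretched from its normal length and the oxygen-carbon distance still clearly longer than a full bond. It guessed a value for each of the two, with the oxygen-carbon distance the longer one.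

Now to the calculation, starting with the shape of the path. The path runs in one stage. The bond that breaks has a C3-N2 distance of 1.52 Å at the reactant end of the path and, in the optimised saddle structure, a C3-N2 distance of 1.99 Å at the transition state. The forecast of 2.02 Å for C3-N2 turned out 0.03 Å too long, which counts as a hit. The bond that forms has an O1-C3 distance of 1.42 Å at the product end of the path and, in that same saddle structure, an O1-C3 distance of 2.12 Å at the transition state. The forecast of 2.10 Å for O1-C3 turned out 0.02 Å too short, which counts as a hit.

Lengths alone leave open how far each bond has come, so bond orders are the next thing to look at. The bond orders are of Wiberg's kind, in the IAO basis, at B3LYP-D3(BJ)/ma-def2-SVP (with p functions on hydrogen). The saddle structure has an O1-C3 bond order of 0.31 at the transition state and a C3-N2 bond order of 0.46. Set against the two ends of the path, O1-C3 has made 29% of its change in bond order, and C3-N2 has made 50% of its change in bond order. At the transition state, O1-C3 is less advanced than C3-N2. On average the two forming and breaking bonds stand at 40% of their change in bond order at the transition state. The two bonds come with a synchronicity of 0.73 at the transition state. As to the position of the saddle point on the path, the blind forecast that the transition state would be early holds: the transition state is early.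

Energies are what remain. Energies are given in electronic energy at ωB97M-V/def2-TZVP//B3LYP-D3(BJ)/ma-def2-SVP (with p functions on hydrogen) in a conductor-like polarizable continuum model of acetonitrile and a barrier is counted from the complex of the two partners, unless something else is named; the geometries were optimised in that medium too. Across the step, from one end of the path to the other, the calculation has a -22.0 kcal/mol reaction energy in electronic energy between the minima at the two ends of the path at ωB97M-V/def2-TZVP//B3LYP-D3(BJ)/ma-def2-SVP (with p functions on hydrogen) in a conductor-like polarizable continuum model of acetonitrile.

Before the barrier itself, a look at the two partners on their own. Partner A brings the HOMO of partner A at -4.8 eV at B3LYP-D3(BJ)/ma-def2-SVP (with p functions on hydrogen), and partner B brings the LUMO of partner B at -0.6 eV at B3LYP-D3(BJ)/ma-def2-SVP (with p functions on hydrogen). Between the frontier orbitals of the pair, the gap from the HOMO of partner A to the LUMO of partner B at B3LYP-D3(BJ)/ma-def2-SVP (with p functions on hydrogen), 4.3 eV, is smaller than the gap from the HOMO of partner B to the LUMO of partner A at B3LYP-D3(BJ)/ma-def2-SVP (with p functions on hydrogen), 8.9 eV. Reshaping the partners for the saddle point has its price: the electronic distortion energy of partner B at B3LYP-D3(BJ)/ma-def2-SVP (with p functions on hydrogen) in a conductor-like polarizable continuum model of acetonitrile, 24.8 kcal/mol, is larger than that of partner A, 0.3 kcal/mol. Starting from the separated molecules, the 0.3 kcal/mol of electronic energy to distort partner A, the 24.8 kcal/mol of electronic energy to distort partner B and the electronic interaction energy of -15.2 kcal/mol between them add up to the barrier of 9.9 kcal/mol in electronic energy above the separated molecules at B3LYP-D3(BJ)/ma-def2-SVP (with p functions on hydrogen) in a conductor-like polarizable continuum model of acetonitrile.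

Counted from the complex of the two partners, the step has a 23.8 kcal/mol barrier in electronic energy above the complex of the two partners at ωB97M-V/def2-TZVP//B3LYP-D3(BJ)/ma-def2-SVP (with p functions on hydrogen) in a conductor-like polarizable continuum model of acetonitrile. The blind forecast of 13.0 kcal/mol for the barrier in electronic energy above the complex of the two partners at ωB97M-V/def2-TZVP//B3LYP-D3(BJ)/ma-def2-SVP (with p functions on hydrogen) in a conductor-like polarizable continuum model of acetonitrile turned out 10.8 kcal/mol too low.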